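`CC(=O)c1ccc([C:9]2=[C:5](Cl)[C:4](=[O:1])[C:6](=[O:3])[O:8]2)cc1>>CC(=O)c1ccc([C:9]([C:5](Cl)=[C:4]=[O:1])=[O:8])cc1.[C-:6]#[O+:3]`

`F[C:9]1=[C:5](Cl)[C:4](=[O:1])[C:6](=[O:3])[O:8]1>>[O+:3]#[C-:6].F[C:9](=[O:8])[C:5](Cl)=[C:4]=[O:1]`

The two reactions drawn here belong to one class: read from left to right, each is a loss of carbon monoxide from a furan-2,3-dione to an alpha-oxoketene.

The one change between the two structures stands on C9: the 4-acetylphenyl member carries there a benzene ring with an acetyl group para to the point of attachment, and the fluoro member carries a single fluorine atom. Everything else in the two reactants is the same. Each reactant is a five-membered ring of O8, C9, C5, C4 and C6. C6 is a carbonyl carbon, double-bonded to O3 and bonded to the ring oxygen O8. C4, its neighbour in the ring, is a carbonyl carbon with O1. C5 bears a chlorine atom and is joined to C9 by the ring double bond. Two bonds break in each reaction, O8-C6 and C6-C4, and no bond forms between atoms that were unbonded. As drawn, O8-C9 rises to a double bond, C5-C9 drops to a single bond, C4-C5 rises to a double bond and C6-O3 rises to a triple bond. The changed group sits on C9, an atom that keeps both its ring neighbours and stands next to O8, which gives up its bond to C6. The ring opens to a chain in which C4 with O1 forms the ketene end, C5 still bears chlorine, and C9 is a carbonyl carbon with O8 that still bears the changed group. C6 and O3 make up the second product of each reaction, carbon monoxide.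

The geometries come from the gas phase for both media; for either member a barrier is the height above the reactant at its lowest located minimum; at 1.0 kcal/mol or less a gap counts as too close to call; the numbers compared are electronic energies at B3LYP-D3(BJ)/def2-SVP.

In the gas phase the calculation gives 35.0 kcal/mol for the 4-acetylphenyl member and 17.0 kcal/mol for the fluoro member, a gap of 18.0 kcal/mol with the fluoro member as the lower.

For the 4-acetylphenyl member the barrier in a conductor-like polarizable continuum model of toluene is 36.5 kcal/mol, for the fluoro member it is 17.7 kcal/mol; the gap is 18.8 kcal/mol, and the lower barrier is the fluoro member's.

With the change of medium the 4-acetylphenyl member's barrier moves by +1.5 kcal/mol and the fluoro member's by +0.7 kcal/mol; the gap between the two, counted as the fluoro member's barrier less the 4-acetylphenyl member's, changes from -18.0 kcal/mol to -18.8 kcal/mol, by 0.8 kcal/mol.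

With 345 pairs of 238 reactions of this class counted, the sizes of the moves have these medians: 1.6 kcal/mol for a barrier, 0.2 kcal/mol for a gap; for eight of ten gaps the move is 0.5 kcal/mol or less; among the 196 pairs with a called gap in the gas phase the order is the same in the conductor-like model of toluene for 185, the other way round for none and too close to call for 11; this pair is among those counted.

If a further pair of this class is in question, the gap in the conductor-like model of toluene is usually found within 0.5 kcal/mol of the gap in the gas phase; a barrier by itself moves by 1.6 kcal/mol in the median, at least twice as far as a gap (0.2 kcal/mol); how true the continuum model is lies outside these numbers.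

With 0.8 kcal/mol, the move of this pair's gap lies beyond the 0.5 kcal/mol that eight of ten keep; the order of the two holds, with the fluoro member the lower in the gas phase as in the conductor-like model of toluene.

How often such an estimate holds was counted on some computed cases of the class; for further cases it may hold less often.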